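The chloro member: `C[c:11]1[n:4][n:3][cH:5][n:8][n:2]1.Cl[C:7]#[CH:1]>>C[C@:11]12[N:4]=[N:3][C@H:5]([N:8]=[N:2]1)[CH:1]=[C:7]2Cl`. The hydrogen member: `C[c:11]1[n:4][n:3][cH:5][n:8][n:2]1.[CH:7]#[CH:1]>>C[C@@:11]12[N:4]=[N:3][C@@H:5]([N:8]=[N:2]1)[CH:1]=[CH:7]2`.

One class holds both reactions shown: taken from left to right as drawn, either one is a Diels-Alder reaction of an azine with an alkyne.

The single change between the two structures is the group on C7: a chlorine atom in the chloro member, a hydrogen atom in the hydrogen member. In each reaction, two molecules stand on the left-hand side: a six-membered ring of C11, N4, N3, C5, N8 and N2 with a methyl group on C11, and an alkyne with the triple bond C7-C1. One bicyclic molecule stands on the right-hand side, with C11 and C5 as its bridgeheads and three two-atom bridges between them: N4-N3, N2-N8 and C7-C1. Two bonds form, C11-C7 and C5-C1, and the drawing shows none broken. C7-C1 is a double bond on the right-hand side. N2-N8 and N4-N3 each rise to a double bond, while C11-N2, C11-N4, N8-C5 and N3-C5 each drop to a single bond. The changed group therefore sits on an atom whose bonds change, on both sides of the reaction: on an alkyne carbon on the left-hand side, and on the right-hand side on a carbon of the C7-C1 double bond, next to the bridgehead C11.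

The structures of reactants and products were optimised once, in the gas phase, and both media use them; a reaction energy is, for both members, the difference between the separate, relaxed molecules of the two sides, left-hand side subtracted from right-hand side; the four reaction energies are electronic energies, computed at B3LYP-D3(BJ)/def2-SVP; reaction energies are ranked with their signs, the more negative being the lower, and not ranked at 1.0 kcal/mol or less apart. In the gas phase the reaction energy of the chloro member is -45.6 kcal/mol and that of the hydrogen member -41.8 kcal/mol; the chloro member's reaction energy is the lower of the two, by 3.8 kcal/mol. The chloro member's reaction energy in a conductor-like polarizable continuum model of acetonitrile amounts to -42.2 kcal/mol, the hydrogen member's to -37.9 kcal/mol; the two differ by 4.3 kcal/mol, with the chloro member the lower. The difference, the hydrogen member's reaction energy less the chloro member's, is itself a reaction energy: that of a formal exchange, the hydrogen member's reaction run forwards and the chloro member's run backwards. The shifts from the gas phase to the conductor-like model of acetonitrile are +3.4 kcal/mol (the chloro member) and +3.9 kcal/mol (the hydrogen member); the difference between the two changes by 0.5 kcal/mol, from +3.8 kcal/mol to +4.3 kcal/mol. For this class the count runs over 100 pairs, which draw on 84 reactions: by size, reaction energies shift by 3.2 kcal/mol in the median and differences change by 0.4 kcal/mol; eight in ten differences change by no more than 0.7 kcal/mol; of 82 pairs with a lower member in the gas phase, that member is still the lower in the conductor-like model of acetonitrile in 74, the other one in none, and the call is too close in 8; the pairs counted for the class include this pair. In the case of one more pair from this class, take the difference as it stands in the gas phase and use that value in the conductor-like model of acetonitrile: eight pairs out of ten stay within 0.7 kcal/mol; in 74 of the 82 ranked pairs the lower member stays the same; one reaction energy alone shifts by 3.2 kcal/mol in the median, at least double the 0.4 kcal/mol of a difference; the counts compare one setting with the other and give no verdict on the continuum model. The rule, applied to this pair, misses by 0.5 kcal/mol, within the 0.7 kcal/mol allowed; in the gas phase as in the conductor-like model of acetonitrile, the lower reaction energy belongs to the chloro member.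

How often such an estimate holds was counted on some computed cases of the class; for further cases it may hold less often.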